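Right, here is the step as drawn: `[CH2:1]=[NH+:5][CH2-:7].Fc1cccc([C:4]#[CH:9])c1>>Fc1cccc([C:4]2=[CH:9][CH2:1][NH:5][CH2:7]2)c1`. On the left, one partner has three heavy atoms in a row. N5 sits in the middle and carries one hydrogen and the formal positive charge. C1 is a methylene end, double-bonded to N5. C7 is the other methylene end, single-bonded to N5, and it carries the formal negative charge. The other partner is a benzene ring with one fluorine on it. Meta to that fluorine stands the triple bond. C4 is the alkyne carbon attached to the ring, and C9 is the alkyne carbon with one hydrogen on it.

Now I match atoms across the arrow. In the product C1 is joined to C9, and C7 is joined to C4. That gives me two bonds that form: C1-C9 and C7-C4. C1-N5 drops to a single bond. C9-C4 is drawn triple on the left and double on the right. C4 keeps the fluorinated ring, and C9 keeps its hydrogen. C1 and C7 each keep two hydrogens. N5 keeps its hydrogen and is neutral on the right. The product holds a five-membered ring with one nitrogen in it.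

As drawn, from left to right, this step is a 1,3-dipolar cycloaddition of an azomethine ylide to an alkyne.

I fix my terms now. The setting, unless another is named: electronic energy, B3LYP-D3(BJ)/def2-SVP, the gas phase, with a barrier measured from the complex of the two partners. By bond order is meant the Wiberg bond order in the IAO basis.

Where does the transition state lie? The transition state is reached at 20% of the stretch of the path in which the bonds change. I look at C1-C9 and C7-C4 at that spot. 20% into the stretch of the path in which the bonds change, the electronic energy at B3LYP-D3(BJ)/def2-SVP in the gas phase stands at 2.1 kcal/mol above the complex of the two partners; C1-C9 is 2.44 Å long (bond order 0.23), C7-C4 is 2.64 Å long (0.14).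

How high is the climb from the complex? The calculation gives a barrier of 2.1 kcal/mol above the complex of the two partners, in electronic energy at B3LYP-D3(BJ)/def2-SVP in the gas phase. Beside it stands a barrier of 3.4 kcal/mol above the complex of the two partners, in electronic energy at ωB97M-V/def2-TZVP//B3LYP-D3(BJ)/def2-SVP in the gas phase.

How far have the two forming bonds come at the transition state? The two forming bonds have made 16% of their change in bond order at the transition state, on average: by that measure (under 40% early, over 60% late) it is early; where it lies on the way, in per cent of the stretch, is another measure. The path has a single stage.

I stay with C1-C9 and C7-C4. 77% into the stretch of the path in which the bonds change, the electronic energy at B3LYP-D3(BJ)/def2-SVP in the gas phase stands at 39.4 kcal/mol below the complex of the two partners; C1-C9 is 1.68 Å long (bond order 0.91), C7-C4 is 1.98 Å long (0.73). The point at 77% of that stretch is not the path's end: its energy stands 39.8 kcal/mol above the minimum at the product end of the path. For the whole step, the calculation finds a reaction energy of -79.2 kcal/mol between the minima at the two ends of the path, in electronic energy at B3LYP-D3(BJ)/def2-SVP in the gas phase.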